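The bonds to be made and broken carry their atom labels in the reaction as drawn: `[H]/N=[C:9](\[O:4]O)[NH:5][C:8](C)=O>>C[C:8](=O)[O:4]O.N=[C:9]=[NH:5]`. What changes in this step is this: a carbon-oxygen bond forms, a carbon-nitrogen bond breaks, a carbon-oxygen bond breaks and a carbon-nitrogen single bond becomes a double bond; the class of this step holds steps that start from one molecule, taken from two public data sets and computed anew, that share one pattern of such changes with it. In the steps of one class the same bonds change and the same ones share an atom; the members have at most 10 non-hydrogen atoms.

The reactant is a single open-chain molecule built around C9, which bears three heteroatoms. The first is a nitrogen with one hydrogen, joined to C9 by a double bond. The second is O4, which carries a further oxygen with its hydrogen. The third is N5, which carries one hydrogen and links C9 to C8. C8 is the carbonyl carbon of an acetyl group, with a methyl group and a doubly bonded oxygen on it. O4 and C8 share no bond in the reactant: the path between them runs through C9 and N5. In this step C8-O4 forms, N5-C8 breaks, C9-O4 breaks and N5-C9 rises to a double bond. At the saddle point, C8, O4, C9 and N5 are the reacting atoms, and they form a ring of four atoms. One molecule gives two. The new C8-O4 bond belongs to peracetic acid, where C8 bears O4 in place of N5. The new double bond belongs to carbodiimide, where C9 bears two nitrogens, each doubly bonded to it and each with one hydrogen.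

The two barriers are taken from the minimum at the reactant end of the path; one level serves throughout, B3LYP-D3(BJ)/def2-SVP, for geometries and harmonic frequencies too; free energies are for an ideal gas at 1 atm, 298.15 K; in this class one molecule passes through the saddle point. Zero-point energy, thermal enthalpy and entropy all change on the way up; the first two changes, and minus the temperature times the third, make the electronic barrier a free energy of activation. This step's barrier goes from 49.4 kcal/mol in electronic energy to 47.6 kcal/mol in free energy: by -1.8 kcal/mol. The class is counted over 134 steps: their median correction is -2.9 kcal/mol, and four in five of them fall between -4.4 kcal/mol and -1.5 kcal/mol; the step told here lies inside that range. With only the electronic barrier of a further step in hand: take off 2.9 kcal/mol, keep 1.5 kcal/mol as margin; at least four of five counted steps lay inside. On this step the rule predicts 46.5 kcal/mol, the calculation finds 47.6 kcal/mol, 1.1 kcal/mol away, inside the margin.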